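`Fc1c(F)c(F)c([N:4]=[N+:5]=[N-:9])c(F)c1F.CO/[CH:2]=[CH:1]/[N+](=O)[O-]`

We begin at the whiteboard with the ring of five atoms in which the bonds change: N4, N5, N9, C2 and C1. Here is the reaction that closes it, with those labels on the atoms: `Fc1c(F)c(F)c([N:4]=[N+:5]=[N-:9])c(F)c1F.CO/[CH:2]=[CH:1]/[N+](=O)[O-]>>CO[C@@H:2]1[N:9]=[N:5][N:4](c2c(F)c(F)c(F)c(F)c2F)[C@H:1]1[N+](=O)[O-]`. The step drawn here, read from left to right, is a 1,3-dipolar cycloaddition of an azide to an alkene.

Let us read the left side slowly. N4 is the azide nitrogen that carries the benzene ring with five fluorines, N5 is the central nitrogen with the formal positive charge, and N9 is the terminal nitrogen with the formal negative charge. In the alkene, C1 bears the nitro group and C2 bears the methoxy group, and each of the two carbons carries one hydrogen.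

Now the right side. N4-C1 and N9-C2 are the two new bonds. N4-N5 drops to a single bond, and C1-C2 drops to a single bond. N4 now has three neighbours: N5, C1 and the ring carbon of the fluorinated ring. N9 has two neighbours, N5 and C2, and the formal charges on N5 and N9 are gone. The product is a ring of five atoms in which C1 holds the nitro group and C2 holds the methoxy group. The fluorines, the methoxy group and the nitro group keep their places from one side to the other.

Two conventions go on the board before we walk the path. For the bonds, charges are IAO charges and bond orders are Wiberg bond orders in the IAO basis. For the energies, unless something else is named, barriers are counted from the complex of the two partners and given in electronic energy, in the gas phase, at B3LYP-D3(BJ)/def2-SVP.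

What do N4-C1 and N9-C2 look like partway up the climb? The calculation has it that the point at 26% of the stretch of the path in which the bonds change has an electronic energy at B3LYP-D3(BJ)/def2-SVP in the gas phase of 20.6 kcal/mol above the complex of the two partners, with 2.27 Å for N4-C1 (bond order 0.16), 2.23 Å for N9-C2 (0.21).

Where does the transition state lie? The transition state is reached at 46% of the stretch of the path in which the bonds change. Judged by how far the bond changes have come, the transition state is early. Along the path the bonds change in one stage.

How high is the barrier? The calculation gives a 24.4 kcal/mol barrier at B3LYP-D3(BJ)/def2-SVP in the gas phase, in electronic energy, above the complex of the two partners. Beside it stands a 27.2 kcal/mol barrier at ωB97M-V/def2-TZVP//B3LYP-D3(BJ)/def2-SVP in the gas phase, in electronic energy, above the complex of the two partners.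

What do N4-C1 and N9-C2 look like on the far side of the top? In the computed path, the point at 50% of the stretch of the path in which the bonds change has an electronic energy at B3LYP-D3(BJ)/def2-SVP in the gas phase of 24.2 kcal/mol above the complex of the two partners, with 2.04 Å for N4-C1 (bond order 0.40), 1.96 Å for N9-C2 (0.49).

From the point at 50% of that stretch the energy has 36.9 kcal/mol yet to fall to the minimum at the product end of the path. Across the step we have a -12.7 kcal/mol reaction energy at B3LYP-D3(BJ)/def2-SVP in the gas phase, in electronic energy, between the minima at the two ends of the path. On the same geometries the more reliable ωB97M-V/def2-TZVP gives this step a reaction energy of -20.9 kcal/mol.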